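`CO[c:4]1o[cH:6][cH:3][cH:2]1.C1CC1[CH:1]=[O:5]`

Bonds to make: C6-C1 forms, joining the furan's unsubstituted ring carbon next to oxygen to the aldehyde carbon, and C4-O5 forms, joining the furan's methoxy-bearing ring carbon to the aldehyde oxygen. No bond breaks. The rest is bond order: C1-O5 drops to a single bond, C2-C4 and C6-C3 each drop to a single bond, and C3-C2 rises to a double bond. Whole reaction for reference: `CO[c:4]1o[cH:6][cH:3][cH:2]1.C1CC1[CH:1]=[O:5]>>CO[C@:4]12O[C@H:6]([CH:3]=[CH:2]1)[C@@H:1](C1CC1)[O:5]2`.

Partner one is the furan, `CO[c:4]1o[cH:6][cH:3][cH:2]1`. Its five-membered ring holds one oxygen and four carbons. Going round from that oxygen, the carbons run C4, C2, C3, C6, and C6 closes back onto the oxygen. C4 carries the methoxy group, and each of C2, C3 and C6 carries one hydrogen. So C4 and C6 are the two ring carbons attached to the ring oxygen, and the methoxy group sits directly on one of the new bonding sites.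

Partner two is cyclopropanecarbaldehyde, `C1CC1[CH:1]=[O:5]`. C1 carries O5, one hydrogen and the cyclopropyl group, whose three-membered carbon ring is attached directly to C1 and stays outside the list of changing bonds.

At the transition state the reacting atoms form a ring of six atoms, C4, C2, C3, C6, C1 and O5, and the approach is exo.

The product is the bicycle `CO[C@:4]12O[C@H:6]([CH:3]=[CH:2]1)[C@@H:1](C1CC1)[O:5]2`. C4 and C6 are its bridgeheads, linked by three bridges: the old ring oxygen alone, the pair C2 and C3 carrying the one remaining carbon-carbon double bond, and the pair O5 and C1. The methoxy group stays on C4, which now holds three oxygens and C2. The cyclopropyl group stays on C1, which now holds O5, C6 and its hydrogen. C6 keeps its hydrogen and holds the ring oxygen, C3 and C1.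

A card of this reaction's class is counted over 32 reactions that we have computed ourselves, each with a path that joins its two ends; each is, as drawn, a hetero-Diels-Alder reaction of a diene with a heterodienophile; all of them are computed here along the path that takes the exo approach, and pair a furan with an aliphatic aldehyde. The level is ωB97M-V/def2-TZVP//B3LYP-D3(BJ)/def2-SVP in the gas phase, the energies are electronic, and a barrier counts from the separated molecules. From 15.7 kcal/mol to 29.3 kcal/mol run the middle eight tenths of the card's barriers; the median of all is 26.4 kcal/mol. The card's test on itself: each member is left out in turn and given the median of the others; the mean absolute error is 4.7 kcal/mol, and 38% of the estimates lie within two kcal/mol. Left out in its turn, this reaction is given 26.5 kcal/mol. Its calculated barrier is 18.6 kcal/mol. This barrier lies inside the span in which eight of ten of the card's barriers lie. The estimate came out 7.9 kcal/mol too high, a miss larger than the card's mean error of 4.7 kcal/mol. At the saddle point, C6-C1 measures 1.82 Å to 1.96 Å in eight of ten of the card's reactions, 1.87 Å by the card's estimate and 1.83 Å in the calculation; C4-O5 measures 1.90 Å to 2.10 Å in eight of ten of the card's reactions, 2.01 Å by the card's estimate and 2.12 Å in the calculation. As judged by how far its bonds have changed, the saddle point is central.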